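Start with what has to be made and broken in `C[C:5](=O)[C@:3]1(C)[CH:1]=[CH:4][C:8](c2ncco2)=[CH:2]1>>C[C:5](=O)[C@@H:2]1[C:3](C)=[CH:1][CH:4]=[C:8]1c1ncco1`: C5-C2 forms and C5-C3 breaks. C5 is the carbonyl carbon of the acetyl group, and the drawn reactant has it on C3, the ring carbon that also carries a methyl group. The ring has five carbons, C3, C1, C4, C8 and C2, and C8 bears the ring of nitrogen and oxygen. In the drawn product the acetyl group stands on C2, which keeps its hydrogen, and the double bonds have moved round the ring: C3-C1 rises to a double bond and C8-C4 rises to a double bond, while C2-C8 drops to a single bond and C4-C1 drops to a single bond. As drawn, from left to right, this step is a [1,5]-sigmatropic shift of an acyl group around a cyclopentadiene ring.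

What has to be known before a barrier can be read at all? The structures behind it. The saddle point and the minima on both sides were optimised at B3LYP-D3(BJ)/def2-SVP, and every other level here is a single point on those geometries. Three things stay open. How high is the saddle point at that level? What does each other level give for the same structures? And by how much does each one stand apart from the geometry's own level? The setting, unless another is named: electronic energy, B3LYP-D3(BJ)/def2-SVP, the gas phase, with a barrier measured from the reactant at its lowest located minimum.

The geometry's own level answers with a barrier of 17.8 kcal/mol at B3LYP-D3(BJ)/def2-SVP in the gas phase, in electronic energy, above the reactant at its lowest located minimum. One number at one level leaves the next question open. With the basis set exchanged alone, the same structures carry a barrier of 17.9 kcal/mol at B3LYP-D3(BJ)/6-31G(d)//B3LYP-D3(BJ)/def2-SVP in the gas phase, in electronic energy, above the reactant at its lowest located minimum. What of another functional on the original basis set? It yields a barrier of 16.4 kcal/mol at PBE0-D3(BJ)/def2-SVP//B3LYP-D3(BJ)/def2-SVP in the gas phase, in electronic energy, above the reactant at its lowest located minimum. A third functional on that basis set returns a barrier of 20.1 kcal/mol at ωB97X-D/def2-SVP//B3LYP-D3(BJ)/def2-SVP in the gas phase, in electronic energy, above the reactant at its lowest located minimum. The remaining level exchanges functional and basis set at once, and there the calculation has a barrier of 19.1 kcal/mol at M06-2X/def2-TZVP//B3LYP-D3(BJ)/def2-SVP in the gas phase, in electronic energy, above the reactant at its lowest located minimum.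

The other end of the path needs its own check, at the same levels and in the same order. The geometry's own level has a reaction energy of -6.3 kcal/mol at B3LYP-D3(BJ)/def2-SVP in the gas phase, in electronic energy, between the reactant and the product, each at its lowest located minimum. The exchanged basis set gives a reaction energy of -6.3 kcal/mol at B3LYP-D3(BJ)/6-31G(d)//B3LYP-D3(BJ)/def2-SVP in the gas phase, in electronic energy, between the reactant and the product, each at its lowest located minimum. The second functional brings a reaction energy of -6.3 kcal/mol at PBE0-D3(BJ)/def2-SVP//B3LYP-D3(BJ)/def2-SVP in the gas phase, in electronic energy, between the reactant and the product, each at its lowest located minimum. The third comes out with a reaction energy of -5.7 kcal/mol at ωB97X-D/def2-SVP//B3LYP-D3(BJ)/def2-SVP in the gas phase, in electronic energy, between the reactant and the product, each at its lowest located minimum. For the remaining level the figure is a reaction energy of -4.7 kcal/mol at M06-2X/def2-TZVP//B3LYP-D3(BJ)/def2-SVP in the gas phase, in electronic energy, between the reactant and the product, each at its lowest located minimum.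

The differences remain to be pinned down, each against the geometry's own level. What does the exchange of basis set do to the barrier? In electronic energy in the gas phase, the change from B3LYP-D3(BJ)/def2-SVP to B3LYP-D3(BJ)/6-31G(d)//B3LYP-D3(BJ)/def2-SVP moves the barrier, counted from the reactant at its lowest located minimum, by 0.1 kcal/mol: the two values count as about the same. And the second functional? In electronic energy in the gas phase, the change from B3LYP-D3(BJ)/def2-SVP to PBE0-D3(BJ)/def2-SVP//B3LYP-D3(BJ)/def2-SVP lowers the barrier, counted from the reactant at its lowest located minimum, by 1.4 kcal/mol. The third functional comes next: in electronic energy in the gas phase, the change from B3LYP-D3(BJ)/def2-SVP to ωB97X-D/def2-SVP//B3LYP-D3(BJ)/def2-SVP raises the barrier, counted from the reactant at its lowest located minimum, by 2.3 kcal/mol. Last, the level that exchanges both: in electronic energy in the gas phase, the change from B3LYP-D3(BJ)/def2-SVP to M06-2X/def2-TZVP//B3LYP-D3(BJ)/def2-SVP raises the barrier, counted from the reactant at its lowest located minimum, by 1.3 kcal/mol.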